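`COC(=O)[C:5]1=[CH:6][C@@H:3]2C[C@H](Cl)[C@H:1]1[O:8][C:7]2=O`

A: Start with the reactant as drawn. C1 carries the ring oxygen O8 and sits between C5 and the carbon that bears the chlorine. C5 holds the ester group and is double-bonded to C6. C3 is joined to C6, to a ring methylene and to the carbonyl carbon C7, and O8 bridges C7 back to C1. The step is `COC(=O)[C:5]1=[CH:6][C@@H:3]2C[C@H](Cl)[C@H:1]1[O:8][C:7]2=O>>COC(=O)[C:5]1=[CH:1][C@@H](Cl)C[CH:3]=[CH:6]1.O=[C:7]=[O:8]`.

B: What class of step is that?

A: The step drawn here, read from left to right, is a retro-Diels-Alder loss of carbon dioxide from the bicyclic adduct of a 2-pyrone and an alkene.

B: Which bonds does the drawing change?

A: Two bonds break, C3-C7 and C1-O8. C7 and O8 leave as carbon dioxide, with C7-O8 rising to a double bond. In the ring, C3-C6 rises to a double bond, C5-C1 rises to a double bond and C6-C5 drops to a single bond.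

B: From these structures alone, what would one expect?

A: The forecaster pictured a single transition state and no intermediate. It expected a path in one stage.

B: And which bond should move first?

A: The forecaster judged C1-O8 to be the weaker bond. It reasoned that partial electron deficiency at C1 would spread into the neighbouring double bond. It expected C1-O8 to lengthen first and C3-C7 to trail as the diene finished forming.

B: Where should the saddle sit?

A: The forecaster argued that the new bonds would roughly repay the two that are lost. It expected a central transition state with both bonds stretched.

B: And its height?

A: The forecaster reasoned that the ester conjugation already stood in the reactant, and it guessed a figure for the barrier from there.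

B: Then to the calculation. What are the terms?

A: Unless the sentence names something else, read every energy as electronic energy at B3LYP-D3(BJ)/def2-SVP in the gas phase and every barrier as measured from the minimum at the reactant end of the path. By bond order is meant the Wiberg bond order in the IAO basis.

B: Where do C3-C7 and C1-O8 stand at the first point of the stretch?

A: Once 2% of the stretch of the path in which the bonds change lies behind, the electronic energy at B3LYP-D3(BJ)/def2-SVP in the gas phase has come to 10.0 kcal/mol above the minimum at the reactant end of the path; C3-C7 measures 1.53 Å (bond order 0.91), C1-O8 measures 1.61 Å (0.82).

B: Where does the transition state lie?

A: The transition state comes at 51% of the stretch of the path in which the bonds change. The blind forecast that the transition state would be central holds: at the transition state the two breaking bonds stand, on average, at 54% of their change in bond order; under 40% counts as early and over 60% as late, so it is central; the per cent of the stretch measures something else, the place on the way.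

B: Do C1-O8 and C3-C7 change together or one after the other?

A: The blind forecast that C1-O8 would change before C3-C7 along the path holds: along the path C3-C7 lags behind C1-O8. C1-O8 has made half of its change by 38% of the stretch of the path in which the bonds change, and C3-C7 has made half of its change by 58% of that stretch.

B: How many stages does the path have?

A: The blind forecast that the path would run in one stage holds: along the path the bonds change in one stage.

B: How high is the saddle?

A: The calculation puts it at a barrier of 38.7 kcal/mol at ωB97M-V/def2-TZVP//B3LYP-D3(BJ)/def2-SVP in the gas phase, in electronic energy, above the minimum at the reactant end of the path. Beside that stands a barrier of 32.0 kcal/mol at B3LYP-D3(BJ)/def2-SVP in the gas phase, in electronic energy, above the minimum at the reactant end of the path. The blind forecast of 36.0 kcal/mol for the barrier in electronic energy above the minimum at the reactant end of the path at B3LYP-D3(BJ)/def2-SVP in the gas phase proved 4.0 kcal/mol too high.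

B: And C3-C7 and C1-O8 on the far side of the saddle?

A: Once 76% of the stretch of the path in which the bonds change lies behind, the electronic energy at B3LYP-D3(BJ)/def2-SVP in the gas phase has come to 23.3 kcal/mol above the minimum at the reactant end of the path; C3-C7 measures 2.12 Å (bond order 0.22), C1-O8 measures 2.32 Å (0.07). From the point at 76% of that stretch the energy has 33.2 kcal/mol yet to fall to the minimum at the product end of the path. The whole step has a reaction energy of -9.9 kcal/mol at B3LYP-D3(BJ)/def2-SVP in the gas phase, in electronic energy, between the minima at the two ends of the path.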